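`CC(C)(C)[C@@H:5]([CH:8]=[CH2:6])[S:1][C:4]#[N:9]>>CC(C)(C)/[CH:5]=[CH:8]\[CH2:6][N:9]=[C:4]=[S:1]`

`C1CCC([C@@H:5]([CH:8]=[CH2:6])[S:1][C:4]#[N:9])C1>>C1CCC(/[CH:5]=[CH:8]\[CH2:6][N:9]=[C:4]=[S:1])C1`

One class holds both reactions shown: taken from left to right as drawn, either one is a [3,3]-sigmatropic rearrangement of an allylic cyanate or thiocyanate to an isocyanate or isothiocyanate.

Note to self: one group differs between the two structures, and it is the substituent on C5: a tert-butyl group in the tert-butyl member, and in the cyclopentyl member a cyclopentyl group, joined through one carbon of its five-membered ring. The left-hand side of each member is an allylic thiocyanate. C5 carries that group, a hydrogen, S1 and the vinyl carbon C8; C8 is double-bonded to the terminal carbon C6; S1 is bonded to C4, and C4 is triple-bonded to N9. The right-hand side of each member is an allylic isothiocyanate: C6 is a methylene carbon bound to N9, and the chain ends in N9, C4 and S1 joined by two double bonds. The bond changes are the same in both members. The right-hand side has a new N9-C6 bond, and S1-C5 is lost. C5-C8 rises to a double bond, C8-C6 drops to a single bond, C4-S1 rises to a double bond, and N9-C4 drops to a double bond. On each side the changed group sits directly on C5, one of the atoms whose bonds change.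

Lower means more negative or less positive, and a lower member is named only where the two differ by more than 1.0 kcal/mol; the reaction energies compared are electronic ones, for the gas phase; at neither level is a structure relaxed again: reactants and products stand as optimised at B3LYP-D3(BJ)/def2-SVP; a reaction energy is, for both members, the difference between the reactant and the product, each at its lowest located minimum, left-hand side subtracted from right-hand side. For the reaction energy at M06-2X/def2-TZVP the calculation returns -3.4 kcal/mol for the tert-butyl member and -5.0 kcal/mol for the cyclopentyl member: a difference of 1.6 kcal/mol, and the cyclopentyl member lies lower. Taken at ωB97M-V/def2-TZVP, the reaction energy is -1.6 kcal/mol in the tert-butyl member's case and -3.2 kcal/mol in the cyclopentyl member's; the two differ by 1.6 kcal/mol, with the cyclopentyl member the lower. Run the cyclopentyl member's reaction forwards and the tert-butyl member's backwards, on paper: the energy of that exchange is the cyclopentyl member's reaction energy less the tert-butyl member's. The step from M06-2X/def2-TZVP to ωB97M-V/def2-TZVP changes the reaction energy of the tert-butyl member by +1.8 kcal/mol and that of the cyclopentyl member by +1.8 kcal/mol: the difference stays at -1.6 kcal/mol, the same to the tenth. The count for this class covers 206 pairs built from 148 reactions: a pair's difference changes by a median of 0.4 kcal/mol, against 1.7 kcal/mol for a reaction energy alone, both as sizes; in eight pairs out of ten the change is 0.7 kcal/mol or less; a lower member is named at M06-2X/def2-TZVP in 148 pairs; at ωB97M-V/def2-TZVP that member stays lower in 142, gives way in none, and the call is too close in 6; this pair is part of that count. For a pair of the class that was not counted, the difference at M06-2X/def2-TZVP serves as the estimate at ωB97M-V/def2-TZVP, to within 0.7 kcal/mol eight times out of ten; the lower member stays the lower in 142 of 148 pairs that can be ranked; one reaction energy alone shifts by 1.7 kcal/mol in the median, at least double the 0.4 kcal/mol of a difference; agreement between the two settings is counted; the accuracy of either level is a separate matter. In this pair the difference is the same to the tenth at both settings, within the rule's 0.7 kcal/mol; the ranking is the same both times: the cyclopentyl member lies lower at M06-2X/def2-TZVP and at ωB97M-V/def2-TZVP.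

How often such an estimate holds was counted on some computed cases of the class; for further cases it may hold less often.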